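Reactant end of the path, every bond still as drawn on the left. The step to work through: `CC(C)[C:7]#[N+:8][O-:4].C/[CH:6]=[N:9]/C>>CC(C)[C:7]1=[N:8][O:4][C@H:6](C)[N:9]1C`. The step drawn here, read from left to right, is a 1,3-dipolar cycloaddition of a nitrile oxide to an imine.

Take the left side atom by atom. In `CC(C)[C:7]#[N+:8][O-:4]`, C7 carries the isopropyl group and has a triple bond to N8; N8 bears the formal plus charge and is bonded to O4, which bears the formal minus charge. In `C/[CH:6]=[N:9]/C`, C6 carries a methyl group and a hydrogen and has a double bond to N9, and N9 carries the other methyl group. On the right stands `CC(C)[C:7]1=[N:8][O:4][C@H:6](C)[N:9]1C`, a five-membered ring with no formal charges left. Walking round it: C7, N8, O4, C6, N9, back to C7. Two bonds form, C7-N9 and O4-C6. N9-C6 drops to a single bond. C7-N8 is drawn triple on the left and double on the right. C7 keeps its isopropyl group, N9 its methyl group, and C6 is now a stereocentre, drawn with one fixed configuration.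

Conventions for these notes: unless the sentence names something else, read every energy as electronic energy at B3LYP-D3(BJ)/def2-SVP in the gas phase and every barrier as measured from the complex of the two partners. And the bond orders are of Wiberg's kind, in the IAO basis.

Now C7, N9, O4 and C6 are the atoms to follow along the path. Where does the transition state lie? The transition state is reached at 23% of the stretch of the path in which the bonds change. C7-N9 and O4-C6 are the distances to read there: at 23% of the stretch of the path in which the bonds change, the electronic energy at B3LYP-D3(BJ)/def2-SVP in the gas phase is 14.6 kcal/mol above the complex of the two partners, with C7-N9 at 2.02 Å (bond order 0.33), O4-C6 at 2.43 Å (0.17). In the calculation the climb to that saddle point comes out as a barrier of 14.6 kcal/mol at B3LYP-D3(BJ)/def2-SVP in the gas phase, in electronic energy, above the complex of the two partners. The same climb stands as a barrier of 16.3 kcal/mol at ωB97M-V/def2-TZVP//B3LYP-D3(BJ)/def2-SVP in the gas phase, in electronic energy, above the complex of the two partners.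

What position does that give the transition state, judged by bond order? At the transition state the two forming bonds stand, on average, at 24% of their change in bond order; under 40% counts as early and over 60% as late, so it is early; the per cent of the stretch measures something else, the place on the way.

Do C7-N9 and O4-C6 change together or one after the other? Along the path O4-C6 lags behind C7-N9. Along the way, C7-N9 is half changed at 33% of the stretch of the path in which the bonds change, and O4-C6 is half changed at 56% of that stretch. Along the path the bonds change in one stage.

Further on, the same two bonds, C7-N9 and O4-C6, are the ones to read again: at 99% of the stretch of the path in which the bonds change, the electronic energy at B3LYP-D3(BJ)/def2-SVP in the gas phase is 29.0 kcal/mol below the complex of the two partners, with C7-N9 at 1.42 Å (bond order 1.04), O4-C6 at 1.44 Å (0.92). At 99% of that stretch the path is not yet at its end: the energy there lies 3.7 kcal/mol above the minimum at the product end of the path. The step comes with a reaction energy of -32.7 kcal/mol at B3LYP-D3(BJ)/def2-SVP in the gas phase, in electronic energy, between the minima at the two ends of the path.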